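Two structures, one arrow: `c1ccc(O[C:1]2=[CH:7][CH2:5][S:8][CH:4]=[CH:3]2)cc1>>c1ccc(O/[C:1](=[CH:3]/[CH:4]=[S:8])[CH:7]=[CH2:5])cc1`.

The forecaster thought of the new carbon-sulfur double bond before anything else. That bond was expected to be a weak trade for the carbon-sulfur single bond of the ring.

I stay with the drawing for now. The left side has a six-membered ring. I walk round it: S8, C4, C3, C1, C7, C5, and back to S8. C1 carries a phenoxy group through its oxygen. The ring holds two carbon-carbon double bonds, C1-C7 and C3-C4. C5 is the saturated methylene carbon, and it sits between C7 and S8. Sulfur has two neighbours here, C4 and C5.

Now the right side. It has no such ring. Its chain runs C5, C7, C1, C3, C4, S8, and the phenoxy group stays on C1. Sulfur has one neighbour now, C4. The chain holds three double bonds, with the carbon-sulfur one at its end. The phenyl ring stays the same in both drawings.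

So I commit to the bookkeeping, bond by bond. S8-C5 breaks. S8-C4 rises to a double bond. C5-C7 rises to a double bond. C1-C3 rises to a double bond. C7-C1 drops to a single bond. C3-C4 drops to a single bond.

As drawn, from left to right, this step is a six-electron ring opening of a 2H-thiopyran, in which the bond from sulfur to the saturated ring carbon breaks, to an open-chain thiocarbonyl compound with a cis middle double bond.

Now the forecast, one link at a time. The forecaster reasoned that the open form would be less stable than the ring. It concluded that the step should be uphill. It inferred that the transition state should therefore sit on the product side. The forecaster pictured S8-C5 as stretched there, with the thiocarbonyl substantially formed. The forecaster argued that the phenoxy oxygen on C1 would be conjugated with the developing diene and would lower the barrier. It thought the conjugated thioaldehyde end should give some further help. It guessed a figure for the barrier from those points. It also guessed a figure for S8-C5 at the saddle point.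

I set that aside and open the calculation. Energies come first.

Energies are given in electronic energy at ωB97M-V/def2-TZVP//B3LYP-D3(BJ)/def2-SVP in the gas phase and a barrier is counted from the minimum at the reactant end of the path, unless something else is named.

How high is the climb? Keeping the structures of the saddle point and of the minima on both sides as B3LYP-D3(BJ)/def2-SVP gave them, the barrier in electronic energy above the minimum at the reactant end of the path in the gas phase is 19.6 kcal/mol at B3LYP-D3(BJ)/def2-SVP, 19.0 kcal/mol at B3LYP/6-31G(d), 26.8 kcal/mol at M06-2X/def2-TZVP, 25.9 kcal/mol at ωB97X-D/def2-SVP and 27.9 kcal/mol at ωB97M-V/def2-TZVP. The blind forecast of 29.0 kcal/mol for the barrier in electronic energy above the minimum at the reactant end of the path at ωB97M-V/def2-TZVP//B3LYP-D3(BJ)/def2-SVP in the gas phase was 1.1 kcal/mol too high, which counts as a hit.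

Next, the two ends of the path against each other. The calculation gives a reaction energy of 24.1 kcal/mol in electronic energy between the minima at the two ends of the path at ωB97M-V/def2-TZVP//B3LYP-D3(BJ)/def2-SVP in the gas phase.

Does a continuum medium move the climb? At B3LYP-D3(BJ)/def2-SVP, in electronic energy, the SMD (solvation model based on density) continuum model of acetonitrile in place of the gas phase moves the barrier, counted from the reactant at its lowest located minimum, by 0.3 kcal/mol: the two values count as about the same. At B3LYP-D3(BJ)/def2-SVP, in electronic energy, the SMD (solvation model based on density) continuum model of toluene in place of the gas phase moves the barrier, counted from the reactant at its lowest located minimum, by 0.2 kcal/mol: the two values count as about the same.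

I leave the energies there and go to the geometry. I take the breaking bond next. The optimised structures have S8-C5 at 1.84 Å at the reactant end of the path, then S8-C5 at 2.59 Å at the transition state. The forecast of 2.35 Å for S8-C5 was 0.24 Å too short.

What shape does the path have? The path runs in two stages through a single transition state, with no minimum between them.

Now I ask how far each bond has come at the saddle point. The charges are IAO charges and the bond orders are of Wiberg's kind, in the IAO basis, at B3LYP-D3(BJ)/def2-SVP. The breaking bond shows S8-C5 with a bond order of 0.32 at the transition state. Along the chain I read S8-C4 with a bond order of 1.56, C5-C7 with a bond order of 1.58 and C1-C3 with a bond order of 1.37. Beside these stand C7-C1 with a bond order of 1.26 and C3-C4 with a bond order of 1.38. S8-C5 has covered 74% of the way to its product bond order. The blind forecast that the transition state would be late holds: the saddle point is late.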